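Look at what sits on the reacting atoms in this drawing: `C[C:8](O)=[O:6].C#[C:3][CH:9](C)[NH2:4]>>[H]/[N:4]=[CH:9]\C.C#[C:3][C:8](C)(O)[OH:6]`. This step is classed by the bonds that change in it: a carbon-carbon bond forms, a hydrogen-oxygen bond forms, a carbon-carbon bond breaks, a hydrogen-nitrogen bond breaks, a carbon-nitrogen single bond becomes a double bond and a carbon-oxygen double bond becomes a single bond; the other members are steps that start from two molecules, taken from a public data set and computed anew, that share this pattern. The class takes in which changing bonds share an atom and leaves out all else in a structure; in size the members go up to 10 non-hydrogen atoms. On one side stands acetic acid, `C[C:8](=[O:6])O`: its carbonyl carbon C8 carries a methyl group and a hydroxyl group, and O6 is the carbonyl oxygen. On the other side stands a small primary amine, `C#[C:3][CH:9](C)[NH2:4]`. Its C9 carries a methyl group, a hydrogen, the amino nitrogen N4 and the alkyne carbon C3, which is the inner end of a terminal carbon-carbon triple bond. N4 bears two hydrogens, and H4 is one of them. Two bonds break: C9-C3 and N4-H4. Two bonds form: C3-C8 and H4-O6. C9-N4 rises to a double bond, and C8-O6 drops to a single bond. At the saddle point the reacting atoms form a ring of six atoms: C3, C8, O6, H4, N4 and C9. Two molecules come out. One is the imine `[H]/[N:4]=[CH:9]\C`, in which N4 bears one hydrogen and is double-bonded to C9. The other is `C#[C:3][C:8](C)(O)[OH:6]`, in which C8 bears the ethynyl group through C3, its methyl group and two hydroxyl groups, one of them O6 with the former H4. B3LYP-D3(BJ)/def2-SVP for energies, geometries and harmonic frequencies alike, ideal gases at 298.15 K and 1 atm each; in this class two molecules meet at the saddle point, and barriers count from the separated molecules. A Gibbs free energy of activation adds to the electronic barrier the changes in zero-point energy, thermal enthalpy and, times minus the temperature, entropy. In electronic energy the barrier is 52.4 kcal/mol, in free energy 63.2 kcal/mol: this step's correction comes to +10.8 kcal/mol. By itself the entropy term is +12.8 kcal/mol: two molecules that moved freely are one unit at the saddle point, and that motion is now vibration. +11.3 kcal/mol is the median correction over 92 of the class's steps, and +9.6 kcal/mol to +12.6 kcal/mol holds four in five of them; the step told here lies inside that range. The rule to carry over: electronic barrier plus 11.3 kcal/mol gives the barrier in free energy, within 1.7 kcal/mol for at least four in five counted steps. Here: 52.4 kcal/mol plus 11.3 kcal/mol makes 63.7 kcal/mol, against 63.2 kcal/mol computed: 0.5 kcal/mol apart, inside the margin. B3LYP-D3(BJ)/def2-SVP puts this step's electronic barrier too low: on the same geometries ωB97M-V/def2-TZVP gives 60.6 kcal/mol.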